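`CC[C:6](C)=[N+:5]=[N-:2].C[C:3]#[C:7]C(F)F`

Notes to self, for later. Start with the ring of reacting atoms at the saddle point, five of them, C6, N5, N2, C3 and C7, in the reaction drawn as `CC[C:6](C)=[N+:5]=[N-:2].C[C:3]#[C:7]C(F)F>>CC[C@:6]1(C)[N:5]=[N:2][C:3](C)=[C:7]1C(F)F`. As drawn, from left to right, this step is a 1,3-dipolar cycloaddition of a diazo compound to an alkyne.

Read the partners off the drawing. In the left-hand molecule, `CC[C:6](C)=[N+:5]=[N-:2]`, C6 carries an ethyl group and a methyl group and is joined to the chain N5 and N2; N5 has the formal plus charge and N2 the formal minus charge. In the right-hand molecule, `C[C:3]#[C:7]C(F)F`, C3 carries a methyl group, C7 carries a difluoromethyl group, and C3 and C7 share the triple bond. Two bonds form: C6-C7 and N2-C3. Each joins an end of the three-atom chain to an alkyne carbon. C6-N5 drops to a single bond, and C7-C3 is drawn as a double bond on the product side. The product as drawn, `CC[C@:6]1(C)[N:5]=[N:2][C:3](C)=[C:7]1C(F)F`, has a five-membered ring, and C6 is a ring carbon that still holds its ethyl and methyl groups.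

The saddle point and the minima on both sides of it were optimised at B3LYP-D3(BJ)/def2-SVP, in gas phase. Every other level here is a single-point energy on those structures. Two things are open. How high does the saddle point stand above the complex at each level? And what energy does the whole step have at each of them?

Unless something else is named, barriers are counted from the complex of the two partners and given in electronic energy, in the gas phase, at B3LYP-D3(BJ)/def2-SVP. The calculation gives the step a 13.8 kcal/mol barrier above the complex of the two partners, in electronic energy at B3LYP-D3(BJ)/def2-SVP in the gas phase. Now the single points on those structures. The first of them assigns the step a 16.3 kcal/mol barrier above the complex of the two partners, in electronic energy at M06-2X/def2-TZVP//B3LYP-D3(BJ)/def2-SVP in the gas phase. The second comes out at a 15.1 kcal/mol barrier above the complex of the two partners, in electronic energy at ωB97M-V/def2-TZVP//B3LYP-D3(BJ)/def2-SVP in the gas phase. The third has a 16.0 kcal/mol barrier above the complex of the two partners, in electronic energy at ωB97X-D/6-311+G(d,p)//B3LYP-D3(BJ)/def2-SVP in the gas phase.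

Now the whole step, from the minimum on one side to the minimum on the other. On the optimised structures themselves the step has a reaction energy of -51.0 kcal/mol between the minima at the two ends of the path, in electronic energy at B3LYP-D3(BJ)/def2-SVP in the gas phase. The first single point assigns it a reaction energy of -51.6 kcal/mol between the minima at the two ends of the path, in electronic energy at M06-2X/def2-TZVP//B3LYP-D3(BJ)/def2-SVP in the gas phase. The second comes out at a reaction energy of -56.5 kcal/mol between the minima at the two ends of the path, in electronic energy at ωB97M-V/def2-TZVP//B3LYP-D3(BJ)/def2-SVP in the gas phase. The third has a reaction energy of -55.8 kcal/mol between the minima at the two ends of the path, in electronic energy at ωB97X-D/6-311+G(d,p)//B3LYP-D3(BJ)/def2-SVP in the gas phase.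

Back to the saddle point, with each single point set beside the level of the geometry. Taking them in the same order, set against B3LYP-D3(BJ)/def2-SVP, M06-2X/def2-TZVP//B3LYP-D3(BJ)/def2-SVP raises the barrier, counted from the complex of the two partners, by 2.5 kcal/mol; both barriers are in electronic energy in the gas phase. Next in that order, set against B3LYP-D3(BJ)/def2-SVP, ωB97M-V/def2-TZVP//B3LYP-D3(BJ)/def2-SVP raises the barrier, counted from the complex of the two partners, by 1.3 kcal/mol; both barriers are in electronic energy in the gas phase. And for the third of them, set against B3LYP-D3(BJ)/def2-SVP, ωB97X-D/6-311+G(d,p)//B3LYP-D3(BJ)/def2-SVP raises the barrier, counted from the complex of the two partners, by 2.2 kcal/mol; both barriers are in electronic energy in the gas phase.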